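How high is the climb for this ring to throw out sulfur dioxide, and how far apart are the carbon and sulfur atoms at the top?

Let us begin with what the forecaster could see, and what it could not. It had the structures, the list of bonds that change, the level, the medium and the question, and it had no number from the calculation. The reactant is `COC(=O)[C:3]1=[C:2](C)[CH2:4][S:5](=O)(=O)[CH2:9]1`, and the products are the diene `[CH2:4]=[C:2](C)[C:3](=[CH2:9])C(=O)OC` and sulfur dioxide, `O=[S:5]=O`. Read the ring off the drawing. It has five atoms: C2, C3, C9, S5 and C4. C2 and C3 share the double bond, C2 carries a methyl group and C3 carries the ester group. C4 and C9 each carry two hydrogens and a bond to sulfur, and S5 carries two oxygens. The bonds that break are C4-S5 and C9-S5. C4-C2 rises to a double bond and C3-C9 rises to a double bond, while C2-C3 drops to a single bond. What the forecaster could not see was how high the saddle point lies, how long the two bonds are there, or where it stands on the path.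

The forecaster pictured a single concerted loss of sulfur dioxide in which both carbon-sulfur bonds would loosen at once. It reasoned that the methyl group on C2 would change the picture only slightly. It thought the ester group on C3 should support the developing allylic character at C9 better than the methyl group would at C4, which is probably mistaken, since the ester sits on the middle carbon of the allyl unit that starts at C9, where conjugation gives little support. The forecaster concluded that C9-S5 should be somewhat more stretched than C4-S5 at the transition state. It guessed a separate length for each of the two bonds to reflect that difference. The forecaster reasoned that the gain of conjugation should keep the barrier in the range usual for extrusions of this kind. The forecaster expected the transition state to sit centrally between reactant and products.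

Now to the calculation. The saddle point of this step has a single imaginary frequency of 322i cm-1. Start with the two bonds to sulfur. The optimised ring has C4-S5 measuring 1.83 Å at the reactant end of the path and C9-S5 measuring 1.83 Å. Next comes C4-S5 measuring 2.29 Å at the transition state, and the forecast of 2.31 Å for C4-S5 was 0.02 Å too long, which counts as a hit. For the bond on the ester side, the structure has C9-S5 measuring 2.38 Å, and the forecast of 2.40 Å for C9-S5 was 0.02 Å too long, which counts as a hit.

How far each bond has come is a question of bond orders, and here the charges are IAO charges and the bond orders are of Wiberg's kind, in the IAO basis, at B3LYP-D3(BJ)/def2-SVP. The ring bonds to sulfur appear as C4-S5 with a bond order of 0.35 at the transition state and C9-S5 with a bond order of 0.31. The carbon frame has C4-C2 with a bond order of 1.38, C3-C9 with a bond order of 1.39 and C2-C3 with a bond order of 1.36. C4-S5 has made 57% of its change in bond order, and C9-S5 has made 59% of its change in bond order. The two breaking bonds have made 58% of their change in bond order on average. On the position of the saddle point along the path, the blind forecast that the transition state would be central holds: the saddle point is central. C9-S5 and C4-S5 are about equally far along at the transition state, and along the path C9-S5 and C4-S5 change together. The step has a synchronicity of 0.98 at the transition state. The path runs in one stage. Of the stretching of the two breaking bonds in the imaginary mode, C4-S5 makes up 52%.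

Charge moves as well. Sulfur opens with S5 with a charge of 1.93 e at the reactant end of the path and reaches S5 with a charge of 1.51 e at the transition state. At the carbon on the methyl side the calculation has C4 with a charge of -0.45 e at the reactant end of the path and C4 with a charge of -0.34 e at the transition state. The ester side has C9 with a charge of -0.44 e at the reactant end of the path and C9 with a charge of -0.29 e at the transition state.

Last comes the height of the climb. From here on, energies are given in electronic energy at ωB97M-V/def2-TZVP//B3LYP-D3(BJ)/def2-SVP in the gas phase, unless something else is named, and a barrier is counted from the minimum at the reactant end of the path. The step as a whole carries a 17.0 kcal/mol reaction energy in electronic energy between the minima at the two ends of the path at ωB97M-V/def2-TZVP//B3LYP-D3(BJ)/def2-SVP in the gas phase. Two continuum treatments come next. Going from the gas phase to the SMD (solvation model based on density) continuum model of toluene at B3LYP-D3(BJ)/def2-SVP, in electronic energy, raises the barrier, counted from the reactant at its lowest located minimum, by 1.3 kcal/mol. Going from the gas phase to the SMD (solvation model based on density) continuum model of acetonitrile at B3LYP-D3(BJ)/def2-SVP, in electronic energy, raises the barrier, counted from the reactant at its lowest located minimum, by 2.3 kcal/mol. Now the barrier itself, across the methods used. On the geometries optimised at B3LYP-D3(BJ)/def2-SVP, the saddle point's and those of the minima on both sides, the barrier in electronic energy above the minimum at the reactant end of the path in the gas phase comes to 22.4 kcal/mol at B3LYP-D3(BJ)/def2-SVP, 32.1 kcal/mol at M06-2X/6-31G(d), 33.7 kcal/mol at M06-2X/def2-TZVP, 30.4 kcal/mol at PBE0-D3(BJ)/def2-SVP and 36.1 kcal/mol at ωB97M-V/def2-TZVP. The blind forecast of 35.0 kcal/mol for the barrier in electronic energy above the minimum at the reactant end of the path at ωB97M-V/def2-TZVP//B3LYP-D3(BJ)/def2-SVP in the gas phase was 1.1 kcal/mol too low, which counts as a hit.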